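The 2-furyl member is `C[C:2]([O:4][C@@H:8](c1ccco1)[CH:7]=[CH2:9])=[CH2:5]>>C[C:2](=[O:4])[CH2:5][CH2:9]/[CH:7]=[CH:8]\c1ccco1`, and the carbamoyl member is `C[C:2]([O:4][C@@H:8](C(N)=O)[CH:7]=[CH2:9])=[CH2:5]>>C[C:2](=[O:4])[CH2:5][CH2:9]/[CH:7]=[CH:8]\C(N)=O`. The two reactions shown share their class: either one, taken from left to right as drawn, is a Claisen-type [3,3]-sigmatropic rearrangement of an allyl vinyl or allyl aryl ether, sulfide or amine. Both reactions have one labelled chain on the left-hand side, running C5, C2, O4, C8, C7, C9. In that chain C5 is a methylene end double-bonded to C2, which also bears a methyl group; O4 is an ether oxygen linking C2 to C8; and C7 is double-bonded to C9, a second methylene end. The right-hand side of each reaction is an open-chain ketone, with O4 as the carbonyl oxygen on C2. C5-C9 forms, joining the two methylene ends, and O4-C8 breaks. C2-O4 rises to a double bond and C8-C7 rises to a double bond, while C5-C2 drops to a single bond and C7-C9 drops to a single bond. The one group that is changed stands on C8: the 2-furyl member has a 2-furyl group there, the carbamoyl member a carbamoyl group. On the left-hand side this group sits directly on an atom whose bonds change, with O4 and C7 as neighbours on that atom. On the right-hand side it sits on C8 again, with C7 as the neighbour in the new double bond. Lower means more negative or less positive, and a lower member is named only where the two differ by more than 1.0 kcal/mol; one definition serves both members: right-hand side less left-hand side, taken between the reactant and the product, each at its lowest located minimum; in the solvent model no structure is relaxed again: reactants and products stand as optimised in the gas phase; the four reaction energies are electronic energies, computed at B3LYP-D3(BJ)/def2-SVP. The 2-furyl member has a reaction energy of -27.0 kcal/mol in the gas phase, the carbamoyl member one of -24.4 kcal/mol: the 2-furyl member is lower in reaction energy by 2.6 kcal/mol. In a conductor-like polarizable continuum model of acetonitrile, -28.8 kcal/mol is computed as the reaction energy of the 2-furyl member, -26.3 kcal/mol as that of the carbamoyl member: the 2-furyl member is lower in reaction energy by 2.5 kcal/mol. On paper, the carbamoyl member's reaction forwards and the 2-furyl member's backwards add up to an exchange, whose energy is the carbamoyl member's reaction energy less the 2-furyl member's. As the medium changes, the 2-furyl member's reaction energy shifts by -1.8 kcal/mol, the carbamoyl member's by -1.9 kcal/mol; the difference was +2.6 kcal/mol and becomes +2.5 kcal/mol: a change of 0.1 kcal/mol. For 1,477 pairs from 1,515 reactions of the class, 0.5 kcal/mol is the median size of a difference's change, 1.1 kcal/mol that of a reaction energy's shift; in eight pairs out of ten the change is 1.1 kcal/mol or less; of 1,083 pairs with a lower member in the gas phase, that member is still the lower in the conductor-like model of acetonitrile in 952, the other one in none, and the call is too close in 131; that count includes this pair. In the case of one more pair from this class, the difference in the gas phase serves as the estimate in the conductor-like model of acetonitrile, to within 1.1 kcal/mol eight times out of ten; in 952 of the 1,083 ranked pairs the lower member stays the same; for a single reaction energy the median shift is 1.1 kcal/mol, two times the difference's 0.5 kcal/mol or more; whether the continuum model is right in itself, these counts do not say. In this pair the difference changes by 0.1 kcal/mol, within the rule's 1.1 kcal/mol; and the 2-furyl member keeps the lower reaction energy from the gas phase to the conductor-like model of acetonitrile.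

How often such an estimate holds was counted on some computed cases of the class; for further cases it may hold less often.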